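`C[Si](C)(C)[C:8]1=[CH:7][O:1][C:2]1(C)C>>C[Si](C)(C)[C:8](=[C:2](C)C)[CH:7]=[O:1]`

`C[C:2]1(C)[O:1][CH:7]=[C:8]1C(=O)C(F)(F)F>>C[C:2](C)=[C:8](C(=O)C(F)(F)F)[CH:7]=[O:1]`

The pair shown is made of two reactions of a single class: from left to right as drawn, a four-electron ring opening of a 2H-oxete each time.

The trimethylsilyl member and the trifluoroacetyl member share one core. Each left-hand side is a four-membered ring holding one oxygen, with a carbon-carbon double bond in the ring and two methyl groups on one ring carbon. In the labelled drawings, the ring runs O1, C2, C8, C7 and back to O1; C2 bears the two methyl groups, and C7 bears a hydrogen. Each right-hand side is an open chain: an aldehyde with C7 as its carbonyl carbon, and with C8 joined to the dimethyl-substituted C2. Between the two sides, O1-C2 breaks. O1-C7 rises to a double bond, C8-C2 rises to a double bond, and C7-C8 drops to a single bond. The one group that is changed stands on C8. In the trimethylsilyl member it is the trimethylsilyl group, joined through silicon; in the trifluoroacetyl member it is the trifluoroacetyl group, joined through its carbonyl carbon. On both sides of each reaction, this group sits directly on an atom whose bonds change: on the left on a ring carbon, on the right on the alkene carbon bonded to the aldehyde carbon.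

The four reaction energies are electronic energies, computed at B3LYP-D3(BJ)/def2-SVP; lower means further towards the negative; at 1.0 kcal/mol or less apart, two reaction energies are too close to call; for both members the reaction energy is taken between the reactant and the product, each at its lowest located minimum, right-hand side less left-hand side; the structures of reactants and products were optimised once, in the gas phase, and both media use them.

The trimethylsilyl member has a reaction energy of -17.3 kcal/mol in the gas phase, the trifluoroacetyl member one of -13.3 kcal/mol, so that the trimethylsilyl member lies 4.0 kcal/mol lower.

The reaction energies in a conductor-like polarizable continuum model of toluene are -17.9 kcal/mol (the trimethylsilyl member) and -13.4 kcal/mol (the trifluoroacetyl member); the two differ by 4.5 kcal/mol, with the trimethylsilyl member the lower.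

Subtracting the trimethylsilyl member's reaction energy from the trifluoroacetyl member's gives the energy of a formal exchange: the trifluoroacetyl member's reaction forwards, the trimethylsilyl member's backwards.

The step from the gas phase to the conductor-like model of toluene changes the reaction energy of the trimethylsilyl member by -0.6 kcal/mol and that of the trifluoroacetyl member by -0.1 kcal/mol; that takes the difference from +4.0 kcal/mol to +4.5 kcal/mol: a change of 0.5 kcal/mol.

The count for this class covers 368 pairs built from 264 reactions: a pair's difference changes by a median of 0.3 kcal/mol, against 0.5 kcal/mol for a reaction energy alone, both as sizes; in eight pairs out of ten the change is 0.6 kcal/mol or less; 303 pairs can be ranked in the gas phase, and in the conductor-like model of toluene the ranking is unchanged in 295, reversed in none and lost, as too close, in 8; that count includes this pair.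

Given a further pair from this class, the difference in the gas phase serves as the estimate in the conductor-like model of toluene, to within 0.6 kcal/mol eight times out of ten; the ranking is kept in 295 of 303 ranked pairs; the 0.3 kcal/mol of a difference compares with 0.5 kcal/mol for a reaction energy on its own: larger, though not double; the counts compare one setting with the other and give no verdict on the continuum model.

This pair: a change of 0.5 kcal/mol in the difference, within the 0.6 kcal/mol that covers eight pairs in ten; the ranking is the same both times: the trimethylsilyl member lies lower in the gas phase and in the conductor-like model of toluene.

How often such an estimate holds was counted on some computed cases of the class; for further cases it may hold less often.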